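What can one tell about this step from the drawings alone, and what does the calculation add?

Let us begin with what the forecaster had. It saw the structures and the bonds that change, and it saw no number of the calculation. This was the step in front of it: `c1c(OC)cccc1[C@H]1[N:5](COC[C@H]1OC)C1CCCCC1.C[CH2:2][Br:9]>>COc1cccc([C@@H]2[C@H](OC)COC[N@@+:5]2(C2CCCCC2)[CH2:2]C)c1.[Br-:9]`. The step is a substitution of halide by a tertiary amine.

Read the drawing slowly. N5 is the ring nitrogen of the substrate and carries a cyclohexyl group. C2 is the methylene carbon of the bromoethane, bonded to Br9. In the product N5 bears a positive charge and a bond to C2, and Br9 stands alone as bromide. So N5-C2 forms and C2-Br9 breaks, and two neutral reactants give two charged products.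

Now the forecaster's thinking. The forecaster reasoned that the transition state would pay heavily for separating charge. It argued that N5 should be a poor nucleophile for a tertiary amine. The forecaster expected the neighbouring groups to hem N5 in, and it thought that the nearby oxygen should draw electron density away from it. The methyl group on C2 was thought to hinder the approach as well. Against this, polarisation of the large substrate should ease the energy of the transition state, and bromide should be a good leaving group. The forecaster weighed these factors into a single figure for the barrier. It expected C2-Br9 to be clearly stretched from its normal length. The forecaster thought that the hindered approach should keep N5-C2 somewhat longer than for an unhindered amine.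

Here is what the numbers rest on. The neural network potential OrbMol v2 gave the coordinates and energies. Values are gas-phase electronic energy, counted from the separate molecules, if nothing else is said.

Now the energy. This step has a 29.4 kcal/mol barrier. The blind guess of 26.0 kcal/mol for the barrier ended up 3.4 kcal/mol too low. The barrier is that of one initial conformer.

Next, the geometry of the saddle point. The charges and the Wiberg bond orders are those of GFN2-xTB. How far have the two bonds changed there? The calculation reports a bond order of 0.36 for N5-C2 in the transition structure and a bond order of 0.51 for C2-Br9. The three reacting atoms form an angle N5-C2-Br9 of 162° at the saddle point.

Take N5-C2 now. The optimised structures set an N5-C2 distance of 1.52 Å in the path's last minimum beside N5-C2 of length 2.00 Å at the saddle. The forecast of 2.06 Å for N5-C2 was 0.06 Å too long.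

Then C2-Br9. Here a C2-Br9 distance of 1.96 Å at the start of the path stands beside C2-Br9 at 2.59 Å in the transition structure. The guess of 2.55 Å for C2-Br9 proved 0.04 Å too short. The potential imitates ωB97M-V in def2-TZVPD.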